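At the reactant end of the path, no bond has started to change and the sulfur atom is still part of a closed ring; the reaction as drawn is `N#CC[C:7]1=[CH:5][CH2:2][S:9](=O)(=O)[CH2:6]1>>N#CC[C:7]([CH:5]=[CH2:2])=[CH2:6].O=[S:9]=O`. As drawn, from left to right, this step is a cheletropic loss of sulfur dioxide from a 3-sulfolene to a diene. The reactant `N#CC[C:7]1=[CH:5][CH2:2][S:9](=O)(=O)[CH2:6]1` is a five-membered ring of four carbon atoms and one sulfur atom. Going round it by the labels, S9 is bonded to the methylene carbons C2 and C6, C2 is bonded to C5, C5 carries one hydrogen and is double-bonded to C7, and C7 is bonded to C6, which completes the circuit. S9 also carries two oxygen atoms, each drawn with a double bond, so the sulfur has four bonded neighbours. The one substituent on the ring is a cyanomethyl group on C7: a methylene carbon attached to C7 that bears the cyano group. The cyano group is therefore attached to no reacting atom directly. C2, C5 and C6 bear hydrogens alone beyond their ring bonds. The two carbons on sulfur differ as drawn. C2 stands next to C5, which bears hydrogen, whereas C6 stands next to C7, which bears the cyanomethyl group.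

Two bonds break in this step, C2-S9 and C6-S9, and none is drawn as forming. The other changes are changes of order within the chain of four carbons, taken in the sequence C2, C5, C7, C6. C2-C5 rises to a double bond. C7-C6 rises to a double bond. C5-C7 drops to a single bond. The four carbons remain linked to one another, and they make up the diene `[CH2:2]=[CH:5][C:7](=[CH2:6])CC#N`, with the methylene carbons C2 and C6 at its two ends and with C5 and C7 as its inner carbons. The cyanomethyl group stays on C7, and none of its bonds changes as drawn. S9 departs with its two oxygen atoms as `O=S=O`, and the sulfur-oxygen bonds are drawn as double bonds on both sides of the reaction.

Counted from the minimum at the reactant end of the path, the energies are electronic, at B3LYP-D3(BJ)/def2-SVP in the gas phase; how far a bond has come is measured by the share made of its change in Wiberg bond order from end to end of the path. The barrier comes to 19.8 kcal/mol, the reaction energy to +0.5 kcal/mol. The saddle point in numbers: C2-S9 2.43 Å (bond order 0.30) and C6-S9 2.19 Å (bond order 0.42). On the mean the two breaking bonds have come 53% of their way at the saddle point; the 408 steps of its class computed alike show a median of 54%, eight of ten between 50% and 58%: this step lies inside that span. These steps split at their median reaction energy, +1.1 kcal/mol: the half with the lower reaction energies has its saddle points at a median of 54%, the other half at 55%: within a point of each other: in this class the two halves do not part; this step is of the half with the lower reaction energies. Taken class by class, 87 classes computed alike: the classes' saddle points lie at a median of 27% in the third with the most downhill median reaction energies (-107.9 kcal/mol to -31.5 kcal/mol), 39% in the middle third, 51% in the third at the uphill end (-9.5 kcal/mol to +39.7 kcal/mol); this step's class, at +1.1 kcal/mol, belongs to the last third; for related steps textbooks know this direction, the more downhill the earlier the saddle point, as the Hammond postulate. A next step of this step's class has 4 points to allow for around the class's median: eight of ten or more of its steps keep within that. The def2-SVP basis is too small for the bonds of oxidised sulfur. On the same geometries the more reliable ωB97M-V/def2-TZVP gives this step a barrier of 33.9 kcal/mol and a reaction energy of +13.8 kcal/mol. At ωB97M-V/def2-TZVP the median reaction energy for this step's class would be about +14 kcal/mol in place of +1.1 kcal/mol.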